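Seeing the structures, the forecaster thought of a four-centre fragmentation. Reactant is `[H]/N=C(/CO)CC(=O)CN`, products are `NCC(=O)CO` and `C=C=N`; with labels, `[H]/N=[C:1](/[CH2:9]O)[CH2:2][C:7](=O)CN>>NC[C:7](=O)[CH2:9]O.N=[C:1]=[CH2:2]`. What the drawing says: C9 is the hydroxymethyl carbon and sits on the imine carbon C1. C2 is the methylene between C1 and the carbonyl carbon C7. C9-C1 breaks, C2-C7 breaks, and C9-C7 forms. C2-C1 rises to a double bond in the small product. The reacting atoms C9, C1, C2 and C7 make a ring of four atoms at the transition state.

The forecaster's reasoning, kept short for later. The forecaster argued that a thermal alkyl transfer through four centres has no helpful orbital topology, so the barrier should be high. It reasoned that the imine nitrogen and the carbonyl oxygen would change this only slightly. The forecaster pictured C9 moving with its electron pair toward C7 while C2-C7 would loosen. The forecaster judged the hydroxyl and amino groups to be spectators. It thought that the products would lie above the reactant, so C2-C7 should be clearly stretched at the saddle point. The forecaster reasoned that the four-centre geometry would keep the migrating carbon away from both partners, so C9-C7 should still be long there. The transition state as a whole was expected to be central, with all three bonds about midway.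

Now the calculation, starting with geometry. For reference, the starting structure has C2-C7 at 1.53 Å at the reactant end of the path and C9-C1 at 1.52 Å. The optimised saddle point has C9-C7 at 1.98 Å at the transition state. On this distance, the forecast of 2.20 Å for C9-C7 was 0.22 Å too long. The bond from the methylene to the carbonyl carbon comes next: the same structure shows C2-C7 at 1.57 Å. The forecast of 2.15 Å for C2-C7 was 0.58 Å too long. For the third bond, C9-C1 at the transition state, 2.35 Å, is longer than C2-C7, 1.57 Å. The vibration that carries the system over the saddle is a single imaginary frequency of 611i cm-1, and of the stretching of the three forming and breaking bonds in the imaginary mode, C9-C7 makes up 70%.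

Energy next. Convention for my notes: what follows is electronic energy at ωB97M-V/def2-TZVP on geometries from B3LYP-D3(BJ)/def2-SVP in the gas phase wherever nothing else is named, with each barrier counted from the minimum at the reactant end of the path. Between the two ends of the path there is a reaction energy in electronic energy between the minima at the two ends of the path at ωB97M-V/def2-TZVP//B3LYP-D3(BJ)/def2-SVP in the gas phase that comes to 24.2 kcal/mol. A check with another functional gives a 90.7 kcal/mol barrier in electronic energy above the minimum at the reactant end of the path at M06-2X/def2-TZVP//B3LYP-D3(BJ)/def2-SVP in the gas phase. The climb itself comes out as a 92.0 kcal/mol barrier in electronic energy above the minimum at the reactant end of the path at ωB97M-V/def2-TZVP//B3LYP-D3(BJ)/def2-SVP in the gas phase. Against that number, the blind forecast of 68.0 kcal/mol for the barrier in electronic energy above the minimum at the reactant end of the path at ωB97M-V/def2-TZVP//B3LYP-D3(BJ)/def2-SVP in the gas phase was 24.0 kcal/mol too low.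

Finally, how far each bond has come. Definitions: the bond orders are of Wiberg's kind, in the IAO basis and the charges are IAO charges, at B3LYP-D3(BJ)/def2-SVP. For the bond that C9 leaves, C9-C1 has covered 78% of the way to its product bond order at the transition state. For the new bond, C9-C7 has covered 52% of the way to its product bond order. For the remaining one, C2-C7 has covered 12% of the way to its product bond order. Against the guess that all three bonds would be about midway, C9-C1 is well past that point and C2-C7 well short of it. As for sequence, along the path C2-C7 lags behind C9-C1, and along the path C9-C7 changes before C2-C7. Also worth noting that the path runs in one stage. Over the set, on average the three forming and breaking bonds stand at 47% of their change in bond order at the transition state. Where the saddle sits along the reaction: the blind forecast that the transition state would be central holds: the transition state is central.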